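Which bonds have to be made and broken in `C/[N+:5]([CH2-:1])=[CH:7]\[C:2](C)=O.C[Se][CH:4]=[CH2:3]>>C[Se][C@H:4]1[C@H:7]([C:2](C)=O)[N:5](C)[CH2:1][CH2:3]1`?

The step drawn here, read from left to right, is a 1,3-dipolar cycloaddition of an azomethine ylide to an alkene.

Two new bonds stand on the product side, C7-C4 and C1-C3. C4-C3 drops to a single bond. The double bond drawn between N5 and C7 in the ylide is a single bond in the product. No atom leaves: every non-hydrogen atom of the two reactants stands in the one product.

What are the two reactants? The ylide is `[CH2-:1]/[N+:5](C)=[CH:7]/[C:2](C)=O`, with a formal positive charge on N5 and a formal negative charge on C1. The alkene is `[CH2:3]=[CH:4][Se]C`, with C3 as its terminal carbon and C4 as its inner one.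

What sits at the reacting atoms? C7 carries an acetyl group, whose carbonyl carbon is C2, and one hydrogen. C4 carries a methylseleno group and one hydrogen. C1 and C3 are methylene ends and carry hydrogen alone. N5 carries a methyl group.

What does the product look like? It is `C[Se][C@@H]1CCN(C)[C@H]1C(C)=O`, a pyrrolidine: a saturated five-membered ring with one nitrogen. The formal charges of the ylide are gone, and the ring nitrogen is a neutral tertiary amine. The acetyl and methylseleno groups stand on neighbouring ring carbons, and each of these two carbons is a stereocentre as drawn.

Throughout this class two molecules become one; energies, geometries and harmonic frequencies alike come from B3LYP-D3(BJ)/def2-SVP, gas phase; a reaction energy here is the product side's energy less the reactant side's, taken between the separate, relaxed molecules of the two sides. A correction of +4.3 kcal/mol leads from this step's reaction energy of -52.3 kcal/mol in electronic energy to -48.0 kcal/mol with zero-point energy. Joining two molecules into one turns part of their free motion into vibrations; each vibration holds zero-point energy even at absolute zero, and the product side carries more of that energy. Leaving the class aside and counting all 22,029 computed steps in which two molecules become one, none larger than 28 non-hydrogen atoms, the median correction is +4.5 kcal/mol, four in five from +3.4 kcal/mol to +5.6 kcal/mol; a step of an unknown class can go by this: add 4.5 kcal/mol to its electronic reaction energy, give or take 1.1 kcal/mol. That margin comes from the classes counted, most of them cycloadditions, and holds less often outside them. For the 449 steps counted in this class alone the correction has a median of +5.2 kcal/mol and spans +4.6 kcal/mol to +6.3 kcal/mol in four cases of five; this step lies under that range. With the class known, add 5.2 kcal/mol to a further step's electronic reaction energy to get the one with zero-point energy, with a margin of 1.1 kcal/mol, as far as that range reaches from the median; the two margins come from how far the corrections scatter; the error of the level itself is in neither. On this step, by the count of molecules alone, -52.3 kcal/mol plus 4.5 kcal/mol gives -47.8 kcal/mol, 0.2 kcal/mol from the computed -48.0 kcal/mol: inside the count's margin of 1.1 kcal/mol. With the class's median instead, -52.3 kcal/mol plus 5.2 kcal/mol makes -47.1 kcal/mol, 0.9 kcal/mol away from the computed -48.0 kcal/mol, inside the class's margin of 1.1 kcal/mol; of the two the rule by the count of molecules lands nearer; a step beyond the end of the class's range that lies nearer the median can still lie inside the class's margin, which is that range's longer side.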